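`COc1cccc(/[CH:1]=[CH:3]/[CH2:5][S:6][C:8]#[N:9])c1`

N9-C1 has to form and S6-C5 has to break. The step as drawn is `COc1cccc(/[CH:1]=[CH:3]/[CH2:5][S:6][C:8]#[N:9])c1>>COc1cccc([C@@H:1]([CH:3]=[CH2:5])[N:9]=[C:8]=[S:6])c1`. On the left, S6 is bonded to the methylene carbon C5 and to C8, and C8 is triple-bonded to N9. C1 and C3 are the two carbons of the alkene; C1 carries the aromatic ring with its methoxy group, and C3 is joined to C5. On the right, C1 is a stereocentre that carries the ring, N9, C3 and a hydrogen. C3 and C5 make a terminal vinyl group, and N9, C8 and S6 stand in a chain of two double bonds. S6 has two bonds to carbon on the left and is joined to C8 alone on the right.

Around the two main bonds, C5-C3 rises to a double bond, C3-C1 drops to a single bond and C8-S6 rises to a double bond, while N9-C8 goes from a triple bond to a double bond.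

The step drawn here, read from left to right, is a [3,3]-sigmatropic rearrangement of an allylic cyanate or thiocyanate to an isocyanate or isothiocyanate.

On the left, C1, C3, C5, S6, C8 and N9 are linked in a chain, and N9-C1 joins its two ends. At the transition state these reacting atoms form a ring of six atoms.

For the energies of this path, the level here is B3LYP-D3(BJ)/def2-SVP in the gas phase and the kind of energy electronic energy, save where another is named; a barrier is measured from the minimum at the reactant end of the path. For the bonds, the bond orders are of Wiberg's kind, in the IAO basis.

Where on the path does the transition state lie? The transition state lies at 54% of the stretch of the path in which the bonds change. The atoms to look at there are N9, C1, S6 and C5: once 54% of the stretch of the path in which the bonds change lies behind, the electronic energy at B3LYP-D3(BJ)/def2-SVP in the gas phase has come to 17.6 kcal/mol above the minimum at the reactant end of the path; N9-C1 measures 2.13 Å (bond order 0.31), S6-C5 measures 2.82 Å (0.20).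

How high is the barrier? The calculation gives a 17.6 kcal/mol barrier in electronic energy above the minimum at the reactant end of the path at B3LYP-D3(BJ)/def2-SVP in the gas phase. Computed beside it is a 26.1 kcal/mol barrier in electronic energy above the minimum at the reactant end of the path at ωB97M-V/def2-TZVP//B3LYP-D3(BJ)/def2-SVP in the gas phase.

How far have the bond changes come at the transition state? Judged by how far the bond changes have come at the transition state, 55% on average (under 40% early, over 60% late), the transition state is central; the per cent of the stretch says where it lies on the way, which is another measure.

The path runs in one stage.

Do N9-C1 and S6-C5 change together or one after the other? Along the path N9-C1 lags behind S6-C5. In figures, S6-C5 has made half of its change by 30% of the stretch of the path in which the bonds change, and N9-C1 has made half of its change by 64% of that stretch.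

Which of the two bonds stands further along at the transition state? At the transition state, S6-C5 is further along than N9-C1.

The same two bonds, N9-C1 and S6-C5, can be read once more on the far side of the barrier: once 99% of the stretch of the path in which the bonds change lies behind, the electronic energy at B3LYP-D3(BJ)/def2-SVP in the gas phase has come to 2.6 kcal/mol above the minimum at the reactant end of the path; N9-C1 measures 1.50 Å (bond order 0.89), S6-C5 measures 3.35 Å (0.02).

From the point at 99% of that stretch the energy has 8.9 kcal/mol yet to fall to the minimum at the product end of the path. The step comes out with a reaction energy of -6.3 kcal/mol in electronic energy between the minima at the two ends of the path at B3LYP-D3(BJ)/def2-SVP in the gas phase.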